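`FC(F)(F)[C:8]([CH:1]=[CH2:3])=[CH2:9].CN(C)C(=O)C[CH:6]=[O:4]`

The ring of reacting atoms at the saddle point has six members, C3, C1, C8, C9, O4 and C6, in the reaction `FC(F)(F)[C:8]([CH:1]=[CH2:3])=[CH2:9].CN(C)C(=O)C[CH:6]=[O:4]>>CN(C)C(=O)C[C@H:6]1[CH2:3][CH:1]=[C:8](C(F)(F)F)[CH2:9][O:4]1`. In the diene, C8 carries the trifluoromethyl group and is bonded to C1 and C9, while C1 is bonded to C3, so the two ends of the diene are the methylene carbons C3 and C9. In the other molecule, an aldehyde, C6 is double-bonded to O4 and carries a methylene group attached to the dimethylamide group. Two bonds form: C3-C6 forms and C9-O4 forms. C1-C8 rises to a double bond. C3-C1 drops to a single bond, C8-C9 drops to a single bond, and C6-O4 drops to a single bond. The product is a six-membered ring containing O4, with the trifluoromethyl group on C8 and the side chain ending in the dimethylamide group on C6. As drawn, from left to right, this step is a hetero-Diels-Alder reaction of a diene with a heterodienophile.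

The saddle point, of endo shape, and the minima on both sides were optimised at B3LYP-D3(BJ)/def2-SVP; each other level named below is a single point on those geometries. How high is the barrier at each level? How far does each level shift it from the number at the level of the optimisation? And what does each level give for the reaction energy? Unless something else is named, an energy here is an electronic energy at B3LYP-D3(BJ)/def2-SVP in the gas phase and a barrier is counted from the separated molecules.

The two levels that share a functional come first, one basis set after the other, and the third level then stands alone. Set against B3LYP-D3(BJ)/def2-SVP, M06-2X/6-31G(d)//B3LYP-D3(BJ)/def2-SVP raises the barrier, counted from the separated molecules, by 2.6 kcal/mol; both barriers are in electronic energy in the gas phase. For the other basis set, set against B3LYP-D3(BJ)/def2-SVP, M06-2X/6-311+G(d,p)//B3LYP-D3(BJ)/def2-SVP raises the barrier, counted from the separated molecules, by 5.7 kcal/mol; both barriers are in electronic energy in the gas phase. The remaining level has a functional of its own: set against B3LYP-D3(BJ)/def2-SVP, ωB97X-D/def2-SVP//B3LYP-D3(BJ)/def2-SVP raises the barrier, counted from the separated molecules, by 3.4 kcal/mol; both barriers are in electronic energy in the gas phase.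

Now the barriers themselves. The level of the optimisation stands at the head with a barrier that comes to 16.1 kcal/mol above the separated molecules, in electronic energy at B3LYP-D3(BJ)/def2-SVP in the gas phase. Among the single points, the calculation opens with a barrier that comes to 18.7 kcal/mol above the separated molecules, in electronic energy at M06-2X/6-31G(d)//B3LYP-D3(BJ)/def2-SVP in the gas phase. Next comes a barrier that comes to 21.8 kcal/mol above the separated molecules, in electronic energy at M06-2X/6-311+G(d,p)//B3LYP-D3(BJ)/def2-SVP in the gas phase. The series closes with a barrier that comes to 19.5 kcal/mol above the separated molecules, in electronic energy at ωB97X-D/def2-SVP//B3LYP-D3(BJ)/def2-SVP in the gas phase.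

The reaction energies run through the same levels in the same order. The level of the optimisation gives a reaction energy of -31.2 kcal/mol between the separate, relaxed molecules of the two sides, in electronic energy at B3LYP-D3(BJ)/def2-SVP in the gas phase. The single points begin with a reaction energy of -37.0 kcal/mol between the separate, relaxed molecules of the two sides, in electronic energy at M06-2X/6-31G(d)//B3LYP-D3(BJ)/def2-SVP in the gas phase. After that stands a reaction energy of -32.4 kcal/mol between the separate, relaxed molecules of the two sides, in electronic energy at M06-2X/6-311+G(d,p)//B3LYP-D3(BJ)/def2-SVP in the gas phase. The last entry is a reaction energy of -37.1 kcal/mol between the separate, relaxed molecules of the two sides, in electronic energy at ωB97X-D/def2-SVP//B3LYP-D3(BJ)/def2-SVP in the gas phase.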